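In `CC/[N:5]=[CH:8]/[C:1](C(=O)OC)=[N+:6]=[N-:9]>>CC[n:5]1[cH:8][c:1](C(=O)OC)[n:6][n:9]1`, an ethyl group sits on the imine nitrogen N5, a methyl ester group sits on the diazo carbon C1, and the carbon C8 between them bears one hydrogen. The step drawn here, read from left to right, is a ring closure of an alpha-diazoimine to a 1,2,3-triazole. The reactant is a neutral molecule whose backbone runs N5, C8, C1, N6, N9, an unbranched line of five atoms. N5 has a double bond to C8, a single bond to the ethyl group and a lone pair. C8 is joined by a single bond to C1, and C1 carries the ester group and a double bond to N6. N6 bears a formal positive charge and has a double bond to the terminal atom N9, which bears a formal negative charge. The two ends of the line are therefore N5 and N9, and these are the atoms that become joined. N5-N9 forms, and this one new bond closes the line into a ring. C8-C1, drawn single in the reactant, gains double-bond character. N5-C8 of the imine and both C1-N6 and N6-N9 of the diazo group, each drawn double in the reactant, become ring bonds. No bond breaks, and no bond within the ethyl or ester group changes. New in `CC[n:5]1[cH:8][c:1](C(=O)OC)[n:6][n:9]1` is a five-membered ring of N5, N9, N6, C1 and C8, with three adjacent nitrogen atoms and no formal charges; N5 now bears the ethyl group and two ring bonds, one of them to N9, while N6 and N9 carry no substituent.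
Gas phase, electronic energies, barriers from the reactant at its lowest located minimum; the geometries come from B3LYP-D3(BJ)/def2-SVP. At B3LYP-D3(BJ)/def2-SVP this step's barrier is 7.2 kcal/mol, at B3LYP-D3(BJ)/def2-TZVP 8.2 kcal/mol: a move by +1.0 kcal/mol. In its class, 64 steps computed alike, the same change comes to +1.0 kcal/mol in the median and to between +0.4 kcal/mol and +1.3 kcal/mol in eight of ten: this step lies inside that span. A next step of this class computed alike: its barrier at B3LYP-D3(BJ)/def2-SVP plus the class's median, give or take 0.6 kcal/mol, is what to expect at B3LYP-D3(BJ)/def2-TZVP: it held in eight of ten or more of these steps. Tried on this step: 8.2 kcal/mol expected, 8.2 kcal/mol found at B3LYP-D3(BJ)/def2-TZVP: off by 0.0 kcal/mol, inside the allowance.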